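This step has to make one carbon-carbon bond and break another: `O[CH2:6][CH2:8][NH:2][CH:5]=[CH2:7]>>O[CH2:6][CH2:7]/[CH:5]=[NH+:2]\[CH2-:8]`. C6-C7 forms. C6-C8 breaks. In this step, as in every member of its class, a carbon-carbon bond forms, a carbon-carbon bond breaks, a carbon-nitrogen single bond becomes a double bond and a carbon-carbon double bond becomes a single bond; the members are steps that start from one molecule, all from a public data set and recomputed here. The class takes in which changing bonds share an atom and leaves out all else in a structure; in size the members go up to 9 non-hydrogen atoms.

The starting molecule is one open chain with no charge: a hydroxyl group at one end, a vinyl group at the other, and a secondary amine nitrogen, N2, between them. C6 is the methylene carbon that bears the hydroxyl group, and its carbon neighbour is C8, a second methylene carbon bonded to N2. N2 bears one hydrogen and the vinyl group. In that vinyl group C5 is the inner carbon, with one hydrogen, and C7 is the terminal methylene carbon. C6 takes its hydroxyl group along from C8 to C7, and C5-C7 drops to a single bond. The new C6-C7 bond gives a three-carbon chain from the hydroxyl oxygen to C5. C5 now bears a double bond to N2, which has a positive formal charge and keeps its hydrogen, and C8 is a methylene end with a negative formal charge.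

Barriers from the minimum at the reactant end of the path, in electronic energy, in the gas phase, on geometries optimised at B3LYP-D3(BJ)/def2-SVP. The barrier of this step: 75.2 kcal/mol at B3LYP-D3(BJ)/def2-SVP; 81.4 kcal/mol at ωB97M-V/def2-TZVP; the move, +6.2 kcal/mol. Over 38 steps of the class, computed alike, that change has a median of +5.1 kcal/mol; its middle eight tenths run from +2.8 kcal/mol to +7.4 kcal/mol: this step lies inside that span. What to allow for on a next step of this class computed alike: 2.3 kcal/mol around the barrier at B3LYP-D3(BJ)/def2-SVP with the class's median added, as in eight of ten or more of these steps. For this step the sum of 75.2 kcal/mol and the median is 80.3 kcal/mol; the barrier at ωB97M-V/def2-TZVP is 81.4 kcal/mol, 1.1 kcal/mol away, within the allowance; without the median the distance is 6.2 kcal/mol. This step is one of the 38 steps counted.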